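The forecaster thought at once of a double hydrogen transfer in a closed loop, with no ionic species needed. To the forecaster the amine would give up two hydrogens while the alkene would take both of them.

The structures themselves say this much. The reactants are `C[NH:2][CH3:1]` and `C[CH:8]=[CH2:5]`, and the products are `C[N:2]=[CH2:1]` and `C[CH2:8][CH3:5]`. Between the reactant picture and the product picture, C1-H1 breaks and N2-H2 breaks, while H1-C5 forms and H2-C8 forms. C1-N2 rises to a double bond and C8-C5 drops to a single bond. The six reacting atoms N2, C1, H1, C5, C8 and H2 make up a ring at the saddle point.

On the height of the barrier, the forecaster reasoned that two strong bonds to hydrogen would have to stretch in one and the same event. It reasoned that the ring with its short hydrogen bridges would be an uncomfortable one, and that this should add to the cost. The forecaster thought that the methyl group on nitrogen would help the developing imine somewhat. On these points the forecaster expected a demanding step.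

On the look of the transition state, the forecaster expected the step to release energy, since saturating the alkene was thought to pay back what the making of the imine would cost. With two bonds breaking and two forming in one loop, the forecaster concluded that the transition state would be central. For the lengths, the forecaster pictured N2-H2 as stretched but still recognisable as a bond. It expected H1-C5 to be still long.

Now to what the calculation gives, geometry before energy. The saddle point shows H1-C5 at 1.33 Å and H2-C8 at 1.44 Å and C1-H1 at 1.43 Å and N2-H2 at 1.22 Å at the transition state. To judge how much of each bond is there, a measure is needed: the bond orders are of Wiberg's kind, in the IAO basis and the charges are IAO charges, at B3LYP-D3(BJ)/def2-SVP on the data set's geometries. For the hydrogen handed over from carbon to carbon, the calculation gives C1-H1 with a bond order of 0.42 at the transition state and H1-C5 with a bond order of 0.53. For the hydrogen handed over from nitrogen, it gives N2-H2 with a bond order of 0.55 and H2-C8 with a bond order of 0.37. The two backbone bonds of the ring appear as C1-N2 with a bond order of 1.35 and C8-C5 with a bond order of 1.32. Comparing the two new bonds: at the transition state, H1-C5 is further along than H2-C8. Comparing the two old ones: at the transition state, C1-H1 is further along than N2-H2. Over the whole set, on average the four forming and breaking bonds stand at 47% of their change in bond order at the transition state, and the calculation gives a synchronicity of 0.89 at the transition state.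

Next the energies, and a word on how they are counted: unless something else is named, an energy here is an electronic energy at B3LYP-D3/TZVP in the gas phase, and a barrier is counted from the separate reactants, each as the data set optimised it on its own. The energies are the RGD1 data set's own, at B3LYP-D3/TZVP; the set assigned the saddle point to this reaction with a trained classifier and reports no path followed from it at a DFT level; bond orders and charges are ours, at B3LYP-D3(BJ)/def2-SVP on the data set's geometries. For the forward step the calculation gives a 41.5 kcal/mol barrier in electronic energy at B3LYP-D3/TZVP in the gas phase (above the separate reactants, each as the data set optimised it on its own). The balance between the two sides is a reaction energy of -6.6 kcal/mol in electronic energy at B3LYP-D3/TZVP in the gas phase (between the molecules of the two sides, each as the data set optimised it on its own). For the way back the calculation gives a reverse barrier of 48.1 kcal/mol in electronic energy at B3LYP-D3/TZVP in the gas phase (above the separate products, each as the data set optimised it on its own).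

That leaves the guesses, one at a time. On the barrier, the blind forecast of 44.0 kcal/mol for the barrier in electronic energy at B3LYP-D3/TZVP in the gas phase (above the separate reactants, each as the data set optimised it on its own) came out 2.5 kcal/mol too high. On the place of the saddle point between the two sides, the blind forecast that the transition state would be central holds: this is a central transition state. On the new bond at the terminal alkene carbon, the blind forecast of 1.50 Å for H1-C5 at the transition state came out 0.17 Å too long. On the bond from nitrogen to its hydrogen, the forecast of 1.25 Å for N2-H2 came out 0.03 Å too long, which counts as a hit.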